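What sits on the reacting atoms? The step as drawn is `O=[N+]([O-])c1cccc(-[c:3]2[n:9][n:4][cH:2][n:8][n:10]2)c1.CO[C:5]#[CH:7]>>CO[C:5]1=[CH:7][C@@H:2]2[N:4]=[N:9][C@@:3]1(c1cccc([N+](=O)[O-])c1)[N:10]=[N:8]2`. In the six-membered ring, C3 carries the nitrophenyl group and C2 carries a hydrogen. Each of these carbons stands between two ring nitrogens: C3 between N9 and N10, C2 between N4 and N8. In the alkyne, C5 carries the methoxy group and C7 carries a hydrogen. The step drawn here, read from left to right, is a Diels-Alder reaction of an azine with an alkyne. Which bonds must form? Two, C3-C5 and C2-C7, so the alkyne carbons bridge the two ring carbons. In the same step N9-N4 and N10-N8 gain double-bond character, C5-C7 drops from a triple to a double bond, and the ring bonds C3-N9, C3-N10, C2-N4 and C2-N8 become single.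

What should such a pairing cost? The forecaster reasoned that the four ring nitrogens and the nitrophenyl group would leave the ring short of electrons. The methoxy group should enrich the alkyne in electrons, and the alkyne should act as the donor toward that acceptor ring. That pairing should shrink the frontier-orbital gap and should bring the barrier below that of an ordinary reaction between plain hydrocarbons. And the energy of the whole step? The forecaster reasoned that the sigma bonds won would exceed the pi bonds lost. It thought that the ring would give up little stabilization, and it concluded that the step should run clearly downhill.

Before any figure, what exactly is being counted? Here, unless something else is named, an energy here is an electronic energy at ωB97M-V/def2-TZVP on geometries from B3LYP-D3(BJ)/def2-SVP in the gas phase and a barrier is counted from the separated molecules. How high, then, is the saddle point? The calculation gives a 16.4 kcal/mol barrier at ωB97M-V/def2-TZVP//B3LYP-D3(BJ)/def2-SVP in the gas phase, in electronic energy, above the separated molecules. The blind forecast of 15.0 kcal/mol for the barrier in electronic energy above the separated molecules at ωB97M-V/def2-TZVP//B3LYP-D3(BJ)/def2-SVP in the gas phase turned out 1.4 kcal/mol too low, which counts as a hit.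

Does zero-point motion move that figure? With it the count stands at a 17.4 kcal/mol barrier at ωB97M-V/def2-TZVP//B3LYP-D3(BJ)/def2-SVP in the gas phase, in electronic energy with zero-point energy, above the separated molecules. Enthalpy is the next kind to check, and it brings a 16.8 kcal/mol barrier at ωB97M-V/def2-TZVP//B3LYP-D3(BJ)/def2-SVP in the gas phase, in enthalpy, above the separated molecules. What of free energy? Here the count arrives at a 30.8 kcal/mol barrier at ωB97M-V/def2-TZVP//B3LYP-D3(BJ)/def2-SVP in the gas phase, in free energy (harmonic, 1 atm), above the separated molecules. Treating the low modes after Grimme brings a 31.3 kcal/mol barrier at ωB97M-V/def2-TZVP//B3LYP-D3(BJ)/def2-SVP in the gas phase, in free energy (low modes after Grimme, 1 atm), above the separated molecules. The standard state for a free energy of dissolved molecules is a concentration of a mole per litre. Taken to that state, the figure is a 29.4 kcal/mol barrier at ωB97M-V/def2-TZVP//B3LYP-D3(BJ)/def2-SVP in the gas phase, in free energy (low modes after Grimme, 1 M), above the separated molecules.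

What of the starting point? The two partners also form a complex, and that minimum is a zero of its own. From it the calculation has a 23.7 kcal/mol barrier at ωB97M-V/def2-TZVP//B3LYP-D3(BJ)/def2-SVP in the gas phase, in electronic energy, above the complex of the two partners. The free-energy count from the same complex comes to a 25.6 kcal/mol barrier at ωB97M-V/def2-TZVP//B3LYP-D3(BJ)/def2-SVP in the gas phase, in free energy (low modes after Grimme, 1 M), above the complex of the two partners.

Where does the step lead? The two sides differ by a -46.7 kcal/mol reaction energy at ωB97M-V/def2-TZVP//B3LYP-D3(BJ)/def2-SVP in the gas phase, in electronic energy, between the separate, relaxed molecules of the two sides. The blind forecast of -31.0 kcal/mol for the reaction energy in electronic energy between the separate, relaxed molecules of the two sides at ωB97M-V/def2-TZVP//B3LYP-D3(BJ)/def2-SVP in the gas phase turned out 15.7 kcal/mol too high. The path has a -39.5 kcal/mol reaction energy at ωB97M-V/def2-TZVP//B3LYP-D3(BJ)/def2-SVP in the gas phase, in electronic energy, between the minima at the two ends of the path. The geometry method finds a -34.8 kcal/mol reaction energy at B3LYP-D3(BJ)/def2-SVP in the gas phase, in electronic energy, between the minima at the two ends of the path.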